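`Fc1cccc(C[C:5]#[CH:3])c1.C[B:8](C)[Cl:7]`

C3-B8 and C5-Cl7 have to form and B8-Cl7 has to break in the step `Fc1cccc(C[C:5]#[CH:3])c1.C[B:8](C)[Cl:7]>>C[B:8](C)/[CH:3]=[C:5](/Cc1cccc(F)c1)[Cl:7]`. As drawn, from left to right, this step is a haloboration of an alkyne, boron and the halogen adding to one side over four centres. Partner A is `[CH:3]#[C:5]Cc1cccc(F)c1`, which bears C3 and C5, and partner B is `C[B:8](C)[Cl:7]`, which bears Cl7 and B8. C3 is the terminal carbon of the triple bond and carries a hydrogen. C5 is the inner carbon, and it carries a methylene group that links it to a benzene ring with a fluorine in the meta position. B8 carries two methyl groups besides Cl7. In the product, C3 bears hydrogen and boron, C5 bears chlorine and the methylene group, and the two carbons are joined by a double bond as drawn. Chlorine moves from boron to the inner carbon, and boron takes the terminal one. Several questions are open. How close has boron come to C3 at the saddle point? Has chlorine already left boron, and how close does it stand to C5? Which partner supplies electrons on the way up?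

Throughout, by bond order is meant the Wiberg bond order in the IAO basis, by charge the IAO charge, at B3LYP-D3(BJ)/def2-SVP. The optimised saddle point has C3-B8 at 1.71 Å and C5-Cl7 at 2.49 Å and B8-Cl7 at 2.02 Å at the transition state. For scale, the path closes with a C3-B8 distance of 1.56 Å at the product end of the path and a C5-Cl7 distance of 1.76 Å. It opens with a B8-Cl7 distance of 1.79 Å at the reactant end of the path. Bond orders put these distances on a common footing. C3-B8 has covered 62% of the way to its product bond order at the transition state, and B8-Cl7 has covered 39% of the way to its product bond order. C5-Cl7 has covered 20% of the way to its product bond order. At the transition state, B8-Cl7 is less advanced than C3-B8, and at the transition state, B8-Cl7 is further along than C5-Cl7. On average the three forming and breaking bonds stand at 40% of their change in bond order at the transition state, and this is a central transition state. The structure has a synchronicity of 0.73 at the transition state.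

Now the electrons. Partner A has given up 0.32 e of charge at the transition state, and partner B has taken up 0.32 e of charge at the transition state. C5 carries -0.02 e on C5 at the reactant end of the path and then 0.20 e on C5 at the transition state. Cl7 carries -0.12 e on Cl7 at the reactant end of the path and then -0.27 e on Cl7 at the transition state. Among the frontier orbitals, the gap from the HOMO of partner A to the LUMO of partner B at B3LYP-D3(BJ)/def2-SVP, 6.1 eV, is smaller than the gap from the HOMO of partner B to the LUMO of partner A at B3LYP-D3(BJ)/def2-SVP, 7.3 eV.

What remains is the height of the saddle point and the end of the step. Energies are given in electronic energy at ωB97X-D/def2-TZVP//B3LYP-D3(BJ)/def2-SVP in the gas phase and a barrier is counted from the complex of the two partners, unless something else is named. For the saddle point itself, the calculation gives a barrier of 23.0 kcal/mol at ωB97X-D/def2-TZVP//B3LYP-D3(BJ)/def2-SVP in the gas phase, in electronic energy, above the complex of the two partners. The step ends with a reaction energy of -7.9 kcal/mol at ωB97X-D/def2-TZVP//B3LYP-D3(BJ)/def2-SVP in the gas phase, in electronic energy, between the minima at the two ends of the path.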